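I start with the drawn structures: `C(N1CCC2(CCN(C(N(c3c(cc(S(C)(=O)=O)c[c:9]3)Br)C[CH:5]=[CH2:8])=O)CC2)CC1)(=O)OC(C)(C)C>>C12(CCN(CC2)C(=O)OC(C)(C)C)CCN(C(N2C[CH:5][CH2:8][c:9]3cc(cc(c23)Br)S(=O)(C)=O)=O)CC1`. C9 is an aromatic carbon with an open valence. One neighbour of C9 bears a hydrogen. The other neighbour bears a nitrogen. The ring carbon beyond that one bears bromine, and the methylsulfonyl group stands meta to C9. The nitrogen also carries a carbonyl group and the allyl group. In the allyl group a methylene links the nitrogen to C5, and C5 is double-bonded to the terminal methylene C8. The spirocyclic part on the carbonyl holds none of the reacting atoms.

The change drawn is an attack of an aryl radical on an allyl group that makes a six-membered ring.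

Now I list the changes. C8-C9 forms. C8-C5 becomes a single bond. In the product C5 carries the open valence. I have four questions. How long is the forming bond at the transition state? How much has the double bond stretched there? How high is the barrier? Where does the step finish?

I take the double bond in the reactant. The reactant has C8-C5 at 1.32 Å in the path's first minimum. Now the saddle point. I find a C8-C9 length of 2.32 Å at the transition state, beside C8-C5 measuring 1.34 Å at the transition state. Now the product. It has a C8-C9 separation of 1.51 Å at the product end of the path, beside C8-C5 at 1.49 Å at the product end.

On to the heights: barriers start from the minimum on the reactant side, in gas-phase free energy (298 K and 1 atm, Grimme's treatment of low modes). A neural network potential named OrbMol v2 gave both geometries and energies. The climb comes out as a barrier of 4.9 kcal/mol. For the finish, I note a -38.7 kcal/mol reaction energy between the path's two minima. The barrier rests on a single initial conformer. The potential mimics ωB97M-V with def2-TZVPD.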